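Question: what does "the barrier" of the cycloaddition `Br[C:7]([CH:4]=[CH2:2])=[CH2:5].COC(=O)[C:9](Br)=[CH2:6]>>COC(=O)[C@@:9]1(Br)[CH2:2][CH:4]=[C:7](Br)[CH2:5][CH2:6]1` stand for, and from where is it counted?

Start with the structures as drawn. The diene `[CH2:2]=[CH:4][C:7](=[CH2:5])Br` carries a bromine on C7, an inner carbon of the four-carbon chain that runs from C2 through C4 and C7 to C5. The alkene `[CH2:6]=[C:9](Br)C(=O)OC` carries both a bromine and the ester group on C9, while C6 is a plain methylene end. Two new bonds close the ring: C2-C9 forms and C5-C6 forms. C4-C7 rises to a double bond, and C2-C4, C7-C5 and C9-C6 each drop to a single bond. At the saddle point the reacting atoms form a ring of six atoms, in the exo arrangement, with the ester carbonyl group s-cis to the C9-C6 double bond.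

The forecaster reasoned that an alkene bearing an ester group should meet a halogenated diene over a middling barrier. It thought that the bromine on C9 would add some cost to the approach. For the reaction energy the forecaster argued that the trade of two pi bonds for two sigma bonds should release much energy, and it expected the geminal bromine and ester group on C9 to temper that release somewhat.

A convention comes before any energy: unless something else is named, an energy here is an electronic energy at ωB97M-V/def2-TZVP on geometries from B3LYP-D3(BJ)/def2-SVP in the gas phase, and a barrier is counted from the separated molecules. The calculation finds a barrier of 17.0 kcal/mol in electronic energy above the separated molecules at ωB97M-V/def2-TZVP//B3LYP-D3(BJ)/def2-SVP in the gas phase. On this height: the blind forecast of 19.5 kcal/mol for the barrier in electronic energy above the separated molecules at ωB97M-V/def2-TZVP//B3LYP-D3(BJ)/def2-SVP in the gas phase was 2.5 kcal/mol too high. For the whole step the result is a reaction energy in electronic energy between the separate, relaxed molecules of the two sides at ωB97M-V/def2-TZVP//B3LYP-D3(BJ)/def2-SVP in the gas phase that comes to -51.1 kcal/mol. The blind forecast of -36.0 kcal/mol for the reaction energy in electronic energy between the separate, relaxed molecules of the two sides at ωB97M-V/def2-TZVP//B3LYP-D3(BJ)/def2-SVP in the gas phase was 15.1 kcal/mol too high.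

Now the starting point of the count. The two partners form a complex on the way to the saddle point, and from that zero the same saddle point shows a barrier of 19.9 kcal/mol in electronic energy above the complex of the two partners at ωB97M-V/def2-TZVP//B3LYP-D3(BJ)/def2-SVP in the gas phase. At the level of the geometries, counted from the complex of the two partners the barrier in electronic energy at B3LYP-D3(BJ)/def2-SVP in the gas phase is 4.4 kcal/mol higher than counted from the separated molecules. The depth of the complex is no sharp number here: in a double-zeta basis close partners borrow each other's basis functions, and that lowers both the complex and the transition state by a few kcal/mol against the separated molecules.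

Finally the level of theory, with the structures left untouched: on the geometries optimised at B3LYP-D3(BJ)/def2-SVP, the saddle point's and those of the minima on both sides, the barrier in electronic energy above the separated molecules in the gas phase comes to 9.7 kcal/mol at B3LYP-D3(BJ)/def2-SVP, 19.6 kcal/mol at B3LYP/6-31G(d), 13.0 kcal/mol at M06-2X/6-31G(d), 17.2 kcal/mol at ωB97X-D/def2-TZVP and 17.0 kcal/mol at ωB97M-V/def2-TZVP. Against the geometry's own level, in electronic energy in the gas phase, the change from B3LYP-D3(BJ)/def2-SVP to B3LYP/6-31G(d)//B3LYP-D3(BJ)/def2-SVP raises the barrier, counted from the separated molecules, by 9.9 kcal/mol. With another functional, in electronic energy in the gas phase, the change from B3LYP-D3(BJ)/def2-SVP to M06-2X/6-31G(d)//B3LYP-D3(BJ)/def2-SVP raises the barrier, counted from the separated molecules, by 3.3 kcal/mol. In the triple-zeta case, in electronic energy in the gas phase, the change from B3LYP-D3(BJ)/def2-SVP to ωB97X-D/def2-TZVP//B3LYP-D3(BJ)/def2-SVP raises the barrier, counted from the separated molecules, by 7.6 kcal/mol.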